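Start with what sits where on the ring as drawn. The reactant `O=[S:1]1(=O)[CH2:6][CH:8]=[C:3](C(F)F)[CH2:4]1` is a five-membered ring with one sulfur in it, and that sulfur carries two oxygens. S1 has a methylene carbon on either side, C4 and C6. C8 stands next to C6, carries one hydrogen and has a double bond to C3. C3 bears the difluoromethyl group and is joined to C4, so the C4 side of the ring has the substituted carbon as its neighbour, while the C6 side has the unsubstituted C8.

The drawing also tells what has to happen. C6-S1 and C4-S1 both break, and sulfur dioxide `O=S=O` leaves. C6-C8 rises to a double bond, C3-C4 rises to a double bond, and C8-C3 drops to a single bond. The organic part comes away as the diene `[CH2:6]=[CH:8][C:3](=[CH2:4])C(F)F`, with the difluoromethyl group on the inner carbon C3.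

From these structures one would expect a single event, with both carbon-sulfur bonds going through one transition state. The forecaster reasoned that two bonds to sulfur would be given up at once, and it reasoned that the reward of conjugation and a free small molecule would come only near the end. The transition state should then sit near the middle of the path, with both bonds stretched but still present. The forecaster thought the difluoromethyl group would mildly destabilize the organic part as it left, so the forecaster expected to nudge its barrier estimate slightly upward. The two bonds to sulfur would also differ. The forecaster reasoned that the group on C3 would slightly weaken C4-S1, and it expected the new methylene end at C4 to draw more support from the branched carbon. C4-S1 should therefore lengthen ahead of C6-S1, with the two changes overlapping in one continuous stage.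

Now to the path itself. For everything that comes next, energies are given in electronic energy at B3LYP-D3(BJ)/def2-SVP in the gas phase, unless something else is named, and a barrier is counted from the minimum at the reactant end of the path. The bond orders are of Wiberg's kind, in the IAO basis and the charges are IAO charges.

The first place to look is the middle of the stretch, at what still holds sulfur to the two methylene ends. At 50% of the stretch of the path in which the bonds change the electronic energy at B3LYP-D3(BJ)/def2-SVP in the gas phase is 19.8 kcal/mol above the minimum at the reactant end of the path, with C6-S1 at 2.44 Å (bond order 0.28), C4-S1 at 2.23 Å (0.39). Where does the transition state lie? The transition state lies at 49% of the stretch of the path in which the bonds change. The blind forecast that the transition state would be central holds: judged by how far the bond changes have come, the transition state is central.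

Next comes the height of the climb. The calculation sets it at a 19.8 kcal/mol barrier in electronic energy above the minimum at the reactant end of the path at B3LYP-D3(BJ)/def2-SVP in the gas phase. Beside it stands a 34.0 kcal/mol barrier in electronic energy above the minimum at the reactant end of the path at ωB97M-V/def2-TZVP//B3LYP-D3(BJ)/def2-SVP in the gas phase. The blind forecast of 34.0 kcal/mol for the barrier in electronic energy above the minimum at the reactant end of the path at B3LYP-D3(BJ)/def2-SVP in the gas phase was 14.2 kcal/mol too high.

Past the top, the thing to look at is how much of the two sulfur contacts remains close to the product end. At 99% of the stretch of the path in which the bonds change the electronic energy at B3LYP-D3(BJ)/def2-SVP in the gas phase is 8.2 kcal/mol above the minimum at the reactant end of the path, with C6-S1 at 2.92 Å (bond order 0.04), C4-S1 at 2.79 Å (0.07).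

That leaves the sequence of the two breaking bonds, taken one at a time. C6-S1 reaches half of its change at 41% of the stretch of the path in which the bonds change. C4-S1 reaches half of its change at 50% of that stretch. The blind forecast that C4-S1 would change before C6-S1 along the path has the numbers leaning against it: they put C6-S1 ahead, though not by enough on every measure for a firm call. And the course of the whole event? The forecast that the path would run in one stage holds: the path runs in one stage.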